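B: Given `C([CH:1]=[CH2:5])Oc1c([C@@H](c2c(oc(cc2O)/C=C/c2cc(O)c(cc2)O)=O)C)c(oc([c:6]1)/C=C/c1ccc(O)c(c1)O)=O>>c1c(c([C@@H](C)c2c(=O)oc([c:6]3c2OC[CH:1][CH2:5]3)/C=C/c2ccc(c(c2)O)O)c(oc1/C=C/c1cc(c(cc1)O)O)=O)O`, how high is the barrier to joining C5 and C6?

A: Start with the left side. C6 is the radical carbon, a member of a six-membered ring that also holds a ring oxygen and a carbonyl carbon. One neighbour of C6 carries the oxygen of the allyl group, and the other carries the side chain with its dihydroxyphenyl ring.

B: Which atom of the allyl group does C6 meet?

A: C5, the terminal methylene carbon. C1 is the inner alkene carbon, bonded to the methylene that holds the oxygen. What happens here is an attack of an aryl radical on an allyl group that closes a six-membered ring.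

B: Which bonds change?

A: C5-C6 forms, and C5-C1 becomes a single bond. No bond breaks as drawn. On the right, C1 carries the radical, inside the new ring.

B: How long is C5-C6 in the transition structure, and what has become of the double bond there?

A: The saddle point shows a C5-C6 distance of 2.32 Å at the saddle and a C5-C1 distance of 1.34 Å at the transition state.

B: And on the two sides?

A: The allyl double bond shows a C5-C1 separation of 1.32 Å at the path's reactant end, and the closed ring shows C5-C6 measuring 1.51 Å in the path's last minimum with C5-C1 of length 1.49 Å at the product end.

B: So, the barrier?

A: For the energies, gas-phase free energy (298 K, 1 atm, Grimme's treatment of low modes) is meant, counted from the minimum on the reactant side. Both geometries and energies rest on OrbMol v2, which is a neural network potential. The ring closure has an 8.3 kcal/mol barrier. One initial conformer lies behind the barrier.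

B: Where does the step finish?

A: It comes out with a reaction energy of -35.3 kcal/mol, between the minima at either end. The potential stands in for ωB97M-V with def2-TZVPD.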